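Start with what sits on the reacting atoms in `CC(=O)[C:2]#[N+:5][N-:1]C.N#C[C:4]#[C:3]C#N>>CC(=O)[c:2]1[n:5][n:1](C)[c:3](C#N)[c:4]1C#N`. On the left is a nitrile imine, `C[N-:1][N+:5]#[C:2]C(C)=O`, with a chain of three atoms at its working end: C2, N5 and N1. C2 carries an acetyl group, so a ketone carbonyl stands right next to the reacting carbon. N1 carries a methyl group and the formal negative charge. N5 stands in the middle, bears the formal positive charge and has no substituent of its own. The partner is dicyanoacetylene, `N#C[C:4]#[C:3]C#N`: two carbons, C3 and C4, joined by a triple bond, with a cyano group on each. That molecule is symmetric as drawn, so either alkyne carbon can meet either end of the chain; the labels simply call the one that meets N1 C3.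

Now follow the atoms. The ends of the chain are C2 and N1, and the ends of the alkyne are C4 and C3. C2 joins C4 and N1 joins C3, so two new bonds form, C2-C4 and N1-C3, in the same step. Nothing breaks and no atom leaves. C2-N5 is drawn as a triple bond on the left and as a ring bond on the right, and the same goes for C4-C3. The acetyl group and the methyl group stay where they are, and the two cyano groups are drawn the same on both sides.

The product is a pyrazole, a five-membered ring with its two nitrogens side by side, and it carries no formal charges as drawn. Going round it: C2 with the acetyl group, bare N5, N1 with the methyl group, C3 with one cyano group, C4 with the other, and back to C2. How high is the pass between the two partners and this ring?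

Each number in a solvent rests on single points at the gas-phase geometries, in electronic energy at B3LYP-D3(BJ)/def2-SVP, and is set against the gas phase; the barrier is counted from the complex of the two partners; up to 0.5 kcal/mol counts as about the same. For this step the calculation gives a barrier of 6.8 kcal/mol in the gas phase. With the conductor-like model, acetonitrile lowers the barrier by 1.0 kcal/mol; toluene lowers it by 0.5 kcal/mol: the second counts as about the same as in the gas phase. With SMD, acetonitrile lowers the barrier by 1.0 kcal/mol; toluene lowers it by 0.2 kcal/mol: the second counts as about the same as in the gas phase. The conductor-like model and SMD lie within 0.5 kcal/mol of each other in the barrier, for each solvent. The charges are IAO charges. The labelled atoms are C2, N5 and N1 of the nitrile imine and C3 and C4 of the alkyne, and at them C2-C4 and N1-C3 form and C2-N5 and C4-C3 lose bond order. The labelled atoms bear 0.13 e less charge, whatever its sign, at the transition state than at the reactant end of the path. Take 100 steps computed alike whose labelled atoms bear over 0.10 e less charge, signs aside, at the transition state: acetonitrile in the conductor-like model lowers the barrier in 31 of them, leaves it about the same in 37 and raises it in 32; this step is among the 31 with the lower barrier; in SMD acetonitrile lowers this step's barrier.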